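Notes to self, structures first. Take the nitrogen chain `CC(=O)[N-:4]/[N+:2](C)=[N:5]/C`: N4 at one end bears an acetyl group and the formal minus charge, N2 in the middle bears a methyl group and the formal plus charge, and N5 at the other end bears a methyl group and is double-bonded to N2. Its partner is the diene `C=CC[CH:9]=[CH2:7]`, with two separate carbon-carbon double bonds joined through one methylene. One of these takes part: C9 is its inner carbon and bears the allyl arm, and C7 is its methylene end and bears only hydrogens. The other double bond, at the tip of that arm, is carried through unchanged as drawn. The product is `C=CC[C@@H:9]1[N:4](C(C)=O)[N:2](C)[N:5](C)[CH2:7]1`. Reading across, N5 now has C7 as a neighbour and N4 has C9, so the two ends of the nitrogen chain have closed onto the two carbons of one double bond. Going round the new ring: C9, N4, N2, N5, C7, then back to C9, five atoms in all, three nitrogens and two carbons. So the acetyl-bearing N4 lands on the carbon with the allyl arm, and the methyl-bearing N5 lands on the methylene end. C9 is a stereocentre as drawn. N5-C7 forms and N4-C9 forms in the same step. N5-N2 drops to a single bond, and C7-C9 drops to a single bond. The formal charges on N4 and N2 are gone in the product, where every nitrogen is neutral as drawn. The acetyl group stays on N4, and the methyl groups stay on N2 and N5. The transition state of this step has the endo shape.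

Energies are electronic, at B3LYP-D3(BJ)/def2-SVP; the barrier is counted from the complex of the two partners; each number in a solvent rests on single points at the gas-phase geometries and is set against the gas phase; 0.5 kcal/mol or less counts as about the same. The calculation gives this step a barrier of 13.9 kcal/mol in the gas phase. Acetonitrile raises the barrier by 1.0 kcal/mol in the conductor-like model and raises it by 0.5 kcal/mol in SMD: the second counts as about the same as in the gas phase. Toluene raises the barrier by 0.5 kcal/mol in the conductor-like model and leaves it unchanged to the tenth of a kcal/mol in SMD: both count as about the same as in the gas phase. In the conductor-like model the barrier comes out about the same in acetonitrile and in toluene: 0.5 kcal/mol apart. Charges are IAO charges. The labelled atoms are N4, N2 and N5 of the nitrogen chain and C7 and C9 of the reacting double bond: N5-C7 and N4-C9 form at them, and N5-N2 and C7-C9 each drop to a single bond. At the transition state the labelled atoms bear 0.28 e less charge, signs aside, than at the reactant end of the path. Take 100 steps computed alike whose labelled atoms bear over 0.10 e less charge, signs aside, at the transition state: acetonitrile in the conductor-like model lowers the barrier in 31 of them, leaves it about the same in 35 and raises it in 34; this step is among the 34 with the higher barrier; in SMD acetonitrile leaves this step's barrier about the same.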